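`C[Si](C)(C)C[C:2]1=[CH:7][C@@H:4](C)[C:6](=[O:8])[CH2:5]1`

Groups around the reacting atoms, as drawn: the carbonyl carbon C6 has C4 on one side, carrying a methyl group, and the methylene carbon C5 on the other, while the trimethylsilylmethyl group sits on C2, next to C5. The whole step: `C[Si](C)(C)C[C:2]1=[CH:7][C@@H:4](C)[C:6](=[O:8])[CH2:5]1>>C[Si](C)(C)C[C:2](/[CH:7]=[CH:4]\C)=[CH2:5].[C-:6]#[O+:8]`. As drawn, from left to right, this step is a cheletropic loss of carbon monoxide from a cyclic ketone to a diene. The left side is one molecule, a ketone with a five-membered ring and one double bond in that ring. The right side is two molecules, the open-chain diene `[CH2:5]=[C:2](/[CH:7]=[CH:4]\C)C[Si](C)(C)C` and carbon monoxide `[C-:6]#[O+:8]`. C4-C6 breaks and C5-C6 breaks. The carbon monoxide consists of C6 and O8, with C6-O8 drawn as a triple bond, a formal minus charge on C6 and a formal plus charge on O8. No pair of atoms is newly joined on the product side; the new features are two double bonds. C4-C7 rises to a double bond, C2-C5 rises to a double bond, and C7-C2 drops to a single bond. The four diene carbons read C5, C2, C7, C4 in chain order, with C5 as the methylene end. C4 is a stereocentre in the ketone and a doubly bonded carbon in the diene, and the drawing puts its methyl group cis to C2 across C4-C7. Geometries, harmonic frequencies and energies are all computed at B3LYP-D3(BJ)/def2-SVP in the gas phase; both reaction energies are differences between the separate, relaxed molecules of the two sides, product side less reactant side; the class is one in which one molecule becomes two. The correction of this step is -4.0 kcal/mol: its reaction energy is 32.7 kcal/mol in electronic energy and 28.7 kcal/mol with zero-point energy. Every vibration keeps some energy even at absolute zero, its zero-point energy; one molecule ends as two, so some vibrations have turned into free motion, and the product side holds less zero-point energy. Over all 8,144 computed steps in which one molecule becomes two, whatever their class, none larger than 24 non-hydrogen atoms, -3.8 kcal/mol is the median correction, and from -5.0 kcal/mol to -2.4 kcal/mol lie four in five; so a step of no known class is estimated by its electronic reaction energy less 3.8 kcal/mol, with 1.4 kcal/mol as the margin. Among 454 counted steps of this class the median correction is -4.1 kcal/mol; -4.3 kcal/mol to -3.8 kcal/mol holds four in five; this step lies inside that range. For a further step of the class: take 4.1 kcal/mol off its electronic reaction energy to obtain the one with zero-point energy; margin 0.3 kcal/mol (how far that range reaches from its median); such a margin covers the correction alone and says nothing of how accurate either reaction energy is. This step by the coarser rule: 28.9 kcal/mol, against 28.7 kcal/mol from the calculation, a gap of 0.2 kcal/mol, inside that rule's margin of 1.4 kcal/mol. The class's rule on this step: 32.7 kcal/mol less 4.1 kcal/mol gives 28.6 kcal/mol, 0.1 kcal/mol from the computed 28.7 kcal/mol, inside the class's margin of 0.3 kcal/mol; the nearer estimate is the class's. This step's electronic reaction energy is better taken from ωB97M-V/def2-TZVP, which on the same geometries gives +27.7 kcal/mol.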